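The bonds that have to be made, and the double bonds that have to give way, stand in the labelled reaction `CS(=O)(=O)[C:8]([CH:6]=[CH2:4])=[CH2:2].FC(F)[CH:1]=[O:5]>>CS(=O)(=O)[C:8]1=[CH:6][CH2:4][C@H:1](C(F)F)[O:5][CH2:2]1`: C4-C1 and C2-O5 form, C1-O5 drops to a single bond, C4-C6 and C8-C2 each drop to a single bond, and C6-C8 rises to a double bond. That is the methylsulfonyl member, with the diene `[CH2:4]=[CH:6][C:8](=[CH2:2])S(C)(=O)=O` and the aldehyde `[O:5]=[CH:1]C(F)F`. The one change lies in the group on C8: methylsulfonyl here, methoxy in the diene `[CH2:4]=[CH:6][C:8](=[CH2:2])OC`. C8 takes part in no new bond of its own. It is joined directly to C2, where C2-O5 forms, and by way of C6 it reaches C4, where C4-C1 forms.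

What has to be known? How high is the barrier with each group? Does the bond beside the group respond, or the one at the other end of the diene, or both? The barrier comes first. Unless the sentence names something else, read every energy as electronic energy at ωB97M-V/def2-TZVP on geometries from B3LYP-D3(BJ)/def2-SVP in the gas phase and every barrier as measured from the separated molecules. In the calculation, from the methylsulfonyl member to the methoxy member the barrier in electronic energy above the separated molecules at ωB97M-V/def2-TZVP//B3LYP-D3(BJ)/def2-SVP in the gas phase goes up by 7.9 kcal/mol, from 15.8 kcal/mol to 23.7 kcal/mol.

That figure names a difference in energy; the bonds have to be looked at one by one. Start with C2-O5, the bond that forms at the carbon joined to C8. How long is it in each transition state? C2-O5 at the transition state of the methoxy member, 2.14 Å, is longer than that bond at the transition state of the methylsulfonyl member, 2.07 Å. A distance is one measure, and a second is wanted. By bond order is meant the Wiberg bond order in the IAO basis, at B3LYP-D3(BJ)/def2-SVP. On that measure, how far has C2-O5 come? The share of its change in bond order that C2-O5 has made at the transition state of the methylsulfonyl member, 33%, and that at the transition state of the methoxy member, 32%, are about the same.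

Now C4-C1, at the other end of the diene from C2. What is its length in each member? C4-C1 at the transition state of the methoxy member, 1.95 Å, is shorter than that bond at the transition state of the methylsulfonyl member, 2.08 Å. And its progress in bond order? The share of its change in bond order that C4-C1 has made at the transition state of the methylsulfonyl member, 43%, is smaller than that at the transition state of the methoxy member, 51%.

How do the two new bonds stand against each other within the methoxy member? There, C4-C1 is further along than C2-O5 at the transition state of the methoxy member. Where along the path does each transition state lie? The transition state of the methylsulfonyl member is early, while the transition state of the methoxy member is central.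

Where does each step end, with the six-membered rings `CS(=O)(=O)C1=CC[C@H](C(F)F)OC1` and `COC1=CC[C@H](C(F)F)OC1` closed? The reaction energy in electronic energy between the separate, relaxed molecules of the two sides at ωB97M-V/def2-TZVP//B3LYP-D3(BJ)/def2-SVP in the gas phase for the methylsulfonyl member, -35.3 kcal/mol, is lower than that for the methoxy member, -33.4 kcal/mol.

One check remains: what do the two barriers come to at the level of the geometries? The barrier in electronic energy above the separated molecules at B3LYP-D3(BJ)/def2-SVP in the gas phase for the methoxy member, 17.4 kcal/mol, is higher than that for the methylsulfonyl member, 8.9 kcal/mol.

Does the C4-C1 distance at the transition state go along with the barrier in this pair?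

In this pair the lower barrier in electronic energy above the separated molecules at ωB97M-V/def2-TZVP//B3LYP-D3(BJ)/def2-SVP in the gas phase goes with the longer C4-C1 distance at the transition state.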